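How high is the climb when this ring gives up its sulfur dioxide, and what do the two carbon-sulfur bonds look like at the top?

Begin with what the forecaster could see: the structures and the list of bonds that change. It could see no energy, no length and no bond order. You stand in the same place when you read the step as drawn: `C[C:4]1=[CH:7][C@@H:2](C)[S:9](=O)(=O)[CH2:6]1>>C[C:4](/[CH:7]=[CH:2]/C)=[CH2:6].O=[S:9]=O`.

The step drawn here, read from left to right, is a cheletropic loss of sulfur dioxide from a 3-sulfolene to a diene.

Read the left side atom by atom. The ring has five members: S9, C2, C7, C4 and C6. S9 carries two oxygens, C2 carries a methyl group, C4 carries a methyl group and is doubly bonded to C7, and C6 is a methylene. On the right, S9 and its two oxygens have left as `O=[S:9]=O`, and the four carbons remain as the chain of the diene `[CH2:6]=[C:4](C)/[CH:7]=[CH:2]/C`. To get there, C2-S9 and C6-S9 break. C2-C7 rises to a double bond, C4-C6 rises to a double bond, and C7-C4 drops to a single bond. So the question splits into three parts: how high the climb is, how long the two breaking bonds are at its top, and how far the whole change has gone there. Let us set the forecast down before any number appears.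

The forecaster reasoned that the release of sulfur dioxide and the gain of conjugation would drive the step. It thought that the two methyl groups would assist the departure and ease the barrier. For the lengths, the forecaster expected both bonds to sulfur to stretch at the top of the climb. The forecaster reasoned that a carbon bearing a methyl group would support positive and radical-like character better than a methylene. C2-S9 should therefore stretch further than C6-S9. The forecaster pictured both bonds as stretched but still interacting, with the diene only partly formed. It concluded that the transition state would be central.

Now for the calculation, beginning with the energy. Energies are given in electronic energy at ωB97M-V/def2-TZVP//B3LYP-D3(BJ)/def2-SVP in the gas phase, unless something else is named, and a barrier is counted from the reactant at its lowest located minimum. For the loss of sulfur dioxide from this ring, the calculation gives a barrier in electronic energy above the reactant at its lowest located minimum at ωB97M-V/def2-TZVP//B3LYP-D3(BJ)/def2-SVP in the gas phase that comes to 33.1 kcal/mol. The blind forecast of 34.0 kcal/mol for the barrier in electronic energy above the reactant at its lowest located minimum at ωB97M-V/def2-TZVP//B3LYP-D3(BJ)/def2-SVP in the gas phase was 0.9 kcal/mol too high, which counts as a hit. The balance of the step stands at a 17.9 kcal/mol reaction energy in electronic energy between the separate, relaxed molecules of the two sides at ωB97M-V/def2-TZVP//B3LYP-D3(BJ)/def2-SVP in the gas phase.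

Turn now to the bonds to sulfur, one at a time. At the methyl-bearing carbon, the optimised structures have C2-S9 measuring 1.86 Å at the reactant end of the path and C2-S9 measuring 2.47 Å at the transition state. The forecast of 2.55 Å for C2-S9 was 0.08 Å too long, which counts as a hit. At the methylene carbon, the same structures have C6-S9 measuring 1.84 Å at the reactant end of the path and C6-S9 measuring 2.12 Å at the transition state. The forecast of 2.35 Å for C6-S9 was 0.23 Å too long.

Lengths are one measure, and bond orders are another. Charges are IAO charges and bond orders are Wiberg bond orders in the IAO basis, at B3LYP-D3(BJ)/def2-SVP. The two bonds to sulfur come out with a bond order of 0.27 for C2-S9 at the transition state and a bond order of 0.46 for C6-S9. The carbon chain has a bond order of 1.40 for C2-C7, a bond order of 1.47 for C7-C4 and a bond order of 1.27 for C4-C6. Sulfur itself appears as S9 with a charge of 1.90 e at the reactant end of the path and S9 with a charge of 1.51 e at the transition state.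

How far along is the whole change, then? The path runs in one stage. C2-S9 has covered 63% of the way to its product bond order at the transition state, and C6-S9 has covered 41% of the way to its product bond order. C2-S9 is further along than C6-S9 at the transition state. On average the two breaking bonds stand at 52% of their change in bond order at the transition state. The blind forecast that the transition state would be central holds: this is a central transition state.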